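Look at this drawing with me: `C[C:4](=[O:3])[CH:5]=[C:7]=[O:8].O=[N+]([O-])c1cccc([CH:1]=[O:10])c1>>C[C:4]1=[CH:5][C:7](=[O:8])[O:10][C@H:1](c2cccc([N+](=O)[O-])c2)[O:3]1`. The forecaster thought at once that the ketene carbon C7 would be strongly electrophilic. It reasoned that O8 beside C7 and the conjugated ketone would make it so. Keep that thought in mind while we read the structures.

The step drawn here, read from left to right, is a [4+2] cycloaddition of an alpha-oxoketene with a carbonyl compound to a 1,3-dioxin-4-one. Partner A is `C[C:4](=[O:3])[CH:5]=[C:7]=[O:8]`, which bears O3, C4, C5, C7 and O8, and partner B is `[O:10]=[CH:1]c1cccc([N+](=O)[O-])c1`, which bears C1 and O10. What can you read straight off the drawing? Two bonds form, O3-C1 and C7-O10. The product, `C[C:4]1=[CH:5][C:7](=[O:8])[O:10][C@H:1](c2cccc([N+](=O)[O-])c2)[O:3]1`, holds a six-membered ring. Inside partner A, C4-C5 rises to a double bond, and C5-C7 drops to a single bond. O3-C4 drops to a single bond as well. In partner B, C1-O10 drops to a single bond. The nitro group stands on the benzene ring of partner B, meta to the carbon that bears the aldehyde oxygen.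

Now, what would somebody with only these structures make of them? The forecaster reasoned that O10 would attack C7 first. It expected C7-O10 to be well on the way to a bond at the transition state. The forecaster expected O3-C1 to be still long at that point, with that contact coming later. The forecaster judged that a geometry with one bond barely begun should read as early. And the height of the barrier? The forecaster assumed that additions of this kind to a ketene would go easily. It reasoned that the nitro group should make C1 more electrophilic. It also reasoned that the same group should reduce the nucleophilicity of O10. The forecaster concluded that these two effects should roughly cancel.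

Now turn to the calculation. How high is the climb? What follows is electronic energy at ωB97M-V/def2-TZVP on geometries from B3LYP-D3(BJ)/def2-SVP in the gas phase wherever nothing else is named, with each barrier counted from the separated molecules. The calculation arrives at a barrier in electronic energy above the separated molecules at ωB97M-V/def2-TZVP//B3LYP-D3(BJ)/def2-SVP in the gas phase that comes to 3.5 kcal/mol. The blind forecast of 11.0 kcal/mol for the barrier in electronic energy above the separated molecules at ωB97M-V/def2-TZVP//B3LYP-D3(BJ)/def2-SVP in the gas phase was 7.5 kcal/mol too high.

What does the climb cost each molecule? You pay 13.2 kcal/mol of electronic energy to distort partner A into its transition-state shape at B3LYP-D3(BJ)/def2-SVP in the gas phase. Then you pay 1.7 kcal/mol of electronic energy to distort partner B into its transition-state shape at B3LYP-D3(BJ)/def2-SVP in the gas phase. Against both stands an electronic interaction energy of -16.9 kcal/mol between the two distorted partners at the transition state at B3LYP-D3(BJ)/def2-SVP in the gas phase. And where does the step end? It closes with a reaction energy of -28.9 kcal/mol in electronic energy between the separate, relaxed molecules of the two sides at ωB97M-V/def2-TZVP//B3LYP-D3(BJ)/def2-SVP in the gas phase.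

Next, look at the new bonds at the saddle point. The optimised structure has O3-C1 measuring 2.20 Å at the transition state. The forecast of 2.25 Å for O3-C1 was 0.05 Å too long, which counts as a hit. The same structure has C7-O10 measuring 2.03 Å. The forecast of 1.75 Å for C7-O10 was 0.28 Å too short. For comparison, take O3-C1 measuring 1.42 Å at the product end of the path and C7-O10 measuring 1.39 Å.

How far has the electron density been reorganised by then? By bond order is meant the Wiberg bond order in the IAO basis, by charge the IAO charge, at B3LYP-D3(BJ)/def2-SVP. Between the molecules, partner A has taken up 0.06 e of charge at the transition state, and partner B has given up 0.06 e of charge at the transition state. Within partner A you find a bond order of 1.18 for C4-C5 at the transition state, a bond order of 1.65 for O3-C4 and a bond order of 1.47 for C5-C7. The new bonds show a bond order of 0.16 for O3-C1 and a bond order of 0.24 for C7-O10. Put as progress, O3-C1 stands at 16% of its change in bond order, and C7-O10 stands at 25% of its change in bond order. The two forming bonds have made 21% of their change in bond order on average. The blind forecast that the transition state would be early holds: the saddle point is early.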